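For the step `CC[CH2:7][C:6]Cl>>CC/[CH:7]=[CH:6]/Cl`, how high is the barrier to carrying H7 from C7 over to C6, and what does the transition state of that passage look like?

The step drawn here, read from left to right, is a 1,2-shift of hydrogen in a singlet carbene.

Start from the drawn structures. On the left, C6 carries the chlorine and is bound to C7 and to nothing else. C7 carries H7, a second hydrogen and the ethyl group. On the right, C6 carries the chlorine and the former H7, C7 carries the ethyl group and one hydrogen, and a double bond joins the two carbons. The chlorine stays on C6 and the ethyl group stays on C7 from one side to the other. H7 is the one atom that changes its partner: H7-C6 forms and H7-C7 breaks. C7-C6 gains double-bond character.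

This leaves several questions open. How long are the two bonds to H7 at the transition state? How far has each come there? Where does the transition state lie between the two ends? How does charge move among the three reacting atoms? How high is the barrier, and where does the step end?

Take the geometry next. The optimised saddle point, with a single imaginary frequency of 1057i cm-1, has lengths of 1.32 Å for H7-C6 and 1.30 Å for H7-C7 at the transition state. The two ends of the path supply the scale: the reactant has H7-C7 measuring 1.12 Å at the reactant end of the path, and the product has H7-C6 measuring 1.09 Å at the product end of the path.

Charges are IAO charges and bond orders are Wiberg bond orders in the IAO basis, at B3LYP-D3(BJ)/def2-SVP.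

Now the bond orders. The calculation finds H7-C6 with a bond order of 0.45 at the transition state and H7-C7 with a bond order of 0.46, beside C7-C6 with a bond order of 1.46. In terms of progress, H7-C6 has made 45% of its change in bond order, and H7-C7 has made 47% of its change in bond order. The structure has a synchronicity of 0.97 at the transition state. The saddle point is central, and along the path the bonds change in one stage.

Now the charges. The reactant end of the path has H7 with a charge of 0.17 e at the reactant end of the path, C7 with a charge of -0.25 e and C6 with a charge of -0.14 e. The transition state has H7 with a charge of 0.24 e at the transition state, C7 with a charge of -0.10 e and C6 with a charge of -0.28 e.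

That leaves the energy. Unless something else is named, barriers are counted from the minimum at the reactant end of the path and given in free energy (low modes after Grimme, 1 M), in the gas phase, at ωB97M-V/def2-TZVP//B3LYP-D3(BJ)/def2-SVP. On the geometries optimised at B3LYP-D3(BJ)/def2-SVP, the saddle point's and those of the minima on both sides, the barrier in free energy (low modes after Grimme, 1 M) above the minimum at the reactant end of the path in the gas phase comes to 7.7 kcal/mol at B3LYP-D3(BJ)/def2-SVP, 6.0 kcal/mol at M06-2X/6-311+G(d,p), 5.7 kcal/mol at PBE0-D3(BJ)/def2-SVP, 7.0 kcal/mol at ωB97X-D/6-311+G(d,p) and 7.0 kcal/mol at ωB97M-V/def2-TZVP.

What happens to the barrier once a surrounding medium is added? The barrier, counted from the reactant at its lowest located minimum, falls by 3.0 kcal/mol on the way from the gas phase into the SMD (solvation model based on density) continuum model of acetonitrile, at B3LYP-D3(BJ)/def2-SVP, in electronic energy.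

The step ends with a reaction energy of -56.5 kcal/mol in free energy (low modes after Grimme, 1 M) between the minima at the two ends of the path at ωB97M-V/def2-TZVP//B3LYP-D3(BJ)/def2-SVP in the gas phase.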